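The step in front of me: `CC(C)[S:2][O:6][CH2:7][C:8]#[C:5]c1cccnc1>>CC(C)[S@:2](=[O:6])[C:5](c1cccnc1)=[C:8]=[CH2:7]`. The forecaster pictured one closed loop through S2, O6, C7, C8 and C5. It reasoned that no intermediate would be needed.

The step drawn here, read from left to right, is a [2,3]-sigmatropic rearrangement of a propargylic sulfenate to an allenyl sulfoxide.

I write down what the drawing fixes. S2 carries the isopropyl group and is joined to O6. O6 is joined to the methylene carbon C7. C7 is joined to C8, and C8 is tied by a triple bond to C5. C5 carries the pyridine ring, a ring of six atoms with one nitrogen. Neither the isopropyl group nor the pyridine ring changes its place. C5-S2 forms. C7-O6 breaks. O6-S2 rises to a double bond. C8-C7 rises to a double bond. C5-C8 starts as a triple bond and ends as a double bond. So C8 ends up between two double bonds, and C7 becomes a methylene end. That much is settled. Three questions stay open: how high, how long, and where on the path.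

Height comes up now. The forecaster reasoned that the sulfenate linkage would be weak. It reasoned that the sulfinyl group would be much more stable. The step should then run strongly downhill. The forecaster argued that such a shift should be easy. The forecaster thought the pyridine ring on C5 would help a little. That ring should spread the partial negative charge expected at the alkyne end as sulfur came near. The isopropyl group on S2 was thought to be a mild spectator.

Geometry comes up next. The forecaster reasoned that a strongly downhill step would put the saddle point on the reactant side. It expected C5-S2 to be still long there. It expected C7-O6 to be stretched only moderately. It concluded that the transition state would be early.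

I turn to the calculation, and here the level is ωB97M-V/def2-TZVP//B3LYP-D3(BJ)/def2-SVP in the gas phase, energies are told in free energy (low modes after Grimme, 1 M) and a barrier is measured from the reactant at its lowest located minimum, save where something else is named.

How high is the climb? Level after level on the same structures (the saddle point and the minima on both sides, from B3LYP-D3(BJ)/def2-SVP), the barrier in free energy (low modes after Grimme, 1 M) above the reactant at its lowest located minimum in the gas phase reads 20.9 kcal/mol at B3LYP-D3(BJ)/def2-SVP, 24.0 kcal/mol at B3LYP/6-31G(d), 27.3 kcal/mol at M06-2X/6-31G(d), 26.9 kcal/mol at ωB97X-D/def2-SVP and 22.2 kcal/mol at ωB97M-V/def2-TZVP. The blind forecast of 16.0 kcal/mol for the barrier in free energy (low modes after Grimme, 1 M) above the reactant at its lowest located minimum at ωB97M-V/def2-TZVP//B3LYP-D3(BJ)/def2-SVP in the gas phase lies 6.2 kcal/mol under the calculated value.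

I want the two ends compared next. Between them the calculation puts a reaction energy that comes to -2.4 kcal/mol in free energy (low modes after Grimme, 1 M) between the reactant and the product, each at its lowest located minimum at ωB97M-V/def2-TZVP//B3LYP-D3(BJ)/def2-SVP in the gas phase. At this level the step is less downhill than the forecaster expected.

Now the path itself. The path runs in one stage. Along the path C5-S2 and C7-O6 change together.

I take the new bond. Its target is C5-S2 at 1.86 Å at the product end of the path. The saddle point has C5-S2 at 2.28 Å at the transition state. The forecast of 2.45 Å for C5-S2 is 0.17 Å longer than the calculated value.

I take the old bond. It sets out with C7-O6 at 1.43 Å at the reactant end of the path. Next comes C7-O6 at 1.84 Å at the transition state. The forecast of 1.95 Å for C7-O6 is 0.11 Å longer than the calculated value and counts as a hit.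

How far have the bonds come? I need a scale for that, and charges are IAO charges and bond orders are Wiberg bond orders in the IAO basis, at B3LYP-D3(BJ)/def2-SVP. The two reacting bonds stand with a C5-S2 bond order of 0.41 at the transition state and a C7-O6 bond order of 0.51. Beside them the calculation has a C8-C7 bond order of 1.40, an O6-S2 bond order of 1.11 and a C5-C8 bond order of 2.22.

I check the sulfur and the oxygen as well. Sulfur goes from 0.29 e on S2 at the reactant end of the path to 0.65 e on S2 at the transition state. Oxygen goes from -0.49 e on O6 at the reactant end of the path to -0.64 e on O6 at the transition state.

Now the progress of each bond. C5-S2 has made 52% of its change in bond order. C7-O6 has made 47% of its change in bond order. On average the two forming and breaking bonds stand at 50% of their change in bond order, alongside a synchronicity of 0.94 at the transition state. As to where the saddle point stands on the path, the blind forecast that the transition state would be early does not hold: the saddle point is central.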